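`FC(F)(F)[C:1]#[N+:5][O-:9].COC[C:7](C(=O)OC)=[CH2:4]`

Two bonds have to be made: C1-C4 forms and O9-C7 forms. The partners are `[O-][N+]#CC(F)(F)F`, with labels `FC(F)(F)[C:1]#[N+:5][O-:9]`, and `C=C(COC)C(=O)OC`, with labels `COC[C:7](C(=O)OC)=[CH2:4]`. C1 carries the trifluoromethyl group and is joined through N5 to O9, which bears the formal negative charge. C4 is the methylene end of the alkene, and C7 holds both the ester group and the methoxymethyl group. Alongside the two new bonds, the drawing shows that C1-N5 drops to a double bond and C4-C7 drops to a single bond. The product `COC[C@@]1(C(=O)OC)CC(C(F)(F)F)=NO1` is a five-membered heterocycle. At the saddle point the reacting atoms form a ring of five atoms, with the ester carbonyl group s-cis to the reacting C4-C7 double bond.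

What has to be fixed before any energy means anything? The convention: what follows is electronic energy at B3LYP-D3(BJ)/def2-SVP in the gas phase wherever nothing else is named, with each barrier counted from the separated molecules. The saddle point and the minima on both sides were optimised at B3LYP-D3(BJ)/def2-SVP, and each other level is a single point on those structures.

How much of a barrier belongs to the step, and how much to the level that is named with it? That can be asked one level at a time. Take the change of both functional and basis set: in electronic energy in the gas phase, the change from B3LYP-D3(BJ)/def2-SVP to PBE0-D3(BJ)/def2-TZVP//B3LYP-D3(BJ)/def2-SVP raises the barrier, counted from the separated molecules, by 3.6 kcal/mol. What of a range-separated functional with a Pople-type basis? Here in electronic energy in the gas phase, the change from B3LYP-D3(BJ)/def2-SVP to ωB97X-D/6-311+G(d,p)//B3LYP-D3(BJ)/def2-SVP raises the barrier, counted from the separated molecules, by 5.0 kcal/mol. And with that functional kept and the basis set of the second level brought back? In that case in electronic energy in the gas phase, the change from B3LYP-D3(BJ)/def2-SVP to ωB97X-D/def2-TZVP//B3LYP-D3(BJ)/def2-SVP raises the barrier, counted from the separated molecules, by 7.3 kcal/mol.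

Which heights stand behind these shifts? In the same order of levels, the barrier in electronic energy above the separated molecules in the gas phase, always with the saddle point and the minima on both sides as optimised at B3LYP-D3(BJ)/def2-SVP, comes to 2.8 kcal/mol at B3LYP-D3(BJ)/def2-SVP, 6.3 kcal/mol at PBE0-D3(BJ)/def2-TZVP, 7.8 kcal/mol at ωB97X-D/6-311+G(d,p) and 10.1 kcal/mol at ωB97X-D/def2-TZVP.

One question is left: what does ring closure return? At the geometry's own level the calculation finds a reaction energy of -48.5 kcal/mol in electronic energy between the separate, relaxed molecules of the two sides at B3LYP-D3(BJ)/def2-SVP in the gas phase. The second level yields a reaction energy of -51.7 kcal/mol in electronic energy between the separate, relaxed molecules of the two sides at PBE0-D3(BJ)/def2-TZVP//B3LYP-D3(BJ)/def2-SVP in the gas phase. The third comes out as a reaction energy of -53.5 kcal/mol in electronic energy between the separate, relaxed molecules of the two sides at ωB97X-D/6-311+G(d,p)//B3LYP-D3(BJ)/def2-SVP in the gas phase. The fourth has a reaction energy of -50.6 kcal/mol in electronic energy between the separate, relaxed molecules of the two sides at ωB97X-D/def2-TZVP//B3LYP-D3(BJ)/def2-SVP in the gas phase.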